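At the reactant end of the path, before any bond has started to change, two separate molecules are present, and every atom still carries the bonds drawn for it. The step as drawn is `Cl[C:7]#[N+:1][O-:3].COC[CH:2]=[S:4]>>COC[C@@H:2]1[O:3][N:1]=[C:7](Cl)[S:4]1`. The step drawn here, read from left to right, is a 1,3-dipolar cycloaddition of a nitrile oxide to a thiocarbonyl group.

The nitrile oxide `[O-:3][N+:1]#[C:7]Cl` contains a chain of three heavy atoms, read as C7, N1, O3. C7 is triply bonded to N1, and N1 is singly bonded to O3. The formal charges stand on two neighbouring atoms, plus on N1 and minus on O3. A chlorine atom sits directly on C7, and it is the one substituent of this chain; O3 bears no other group.

The thioaldehyde `COC[CH:2]=[S:4]` offers the double bond S4-C2. S4 is a terminal sulfur with no substituent. C2 carries one hydrogen and a methoxymethyl group, attached through that group's methylene carbon. The ether oxygen of this group is bonded to the methylene carbon, one atom removed from C2, and a methyl group closes the chain on its far side.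

Reading the labels across the arrow gives the changes. Two bonds form, and each links one end of the three-atom chain to one atom of the thiocarbonyl group. C7-S4 joins the carbon end of the nitrile oxide to sulfur. O3-C2 joins its oxygen end to the thiocarbonyl carbon. S4-C2 drops to a single bond. C7-N1 drops from the triple bond of the reactant to the double bond of the product. O3-N1 is drawn as a single bond on both sides of the arrow. The formal charges on N1 and O3 are absent from the drawn product, which is neutral at every atom.

The product `COC[C@@H:2]1[O:3][N:1]=[C:7](Cl)[S:4]1` is a ring of five atoms, read round as C2, O3, N1, C7, S4 and back to C2. In it, C7 keeps its chlorine and is bonded to S4 and N1. C2 keeps its hydrogen and its methoxymethyl group and now bears four different substituents, with the configuration as drawn.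

At the saddle point the reacting atoms form a ring of five atoms.

At B3LYP-D3(BJ)/def2-SVP in the gas phase: electronic energies, counted from the complex of the two partners; a bond's progress is the share made of its change in Wiberg bond order between the path's two ends. The barrier comes to 3.0 kcal/mol, the reaction energy to -45.1 kcal/mol. The saddle point in numbers: C7-S4 2.55 Å (bond order 0.20) and O3-C2 2.46 Å (bond order 0.17). On the mean the two forming bonds have come 17% of their way at the saddle point; the 64 steps of its class computed alike show a median of 23%, eight of ten between 18% and 24%: this step lies at the lower edge of that span, within a point of its end. Up to a reaction energy of -35.4 kcal/mol, their median, these steps make up the more downhill half, with saddle points at a median of 20%; the other half at 24%: in this class the bonds have come less far at the saddle points of the more downhill steps; this step is of the more downhill half. Three classes, computed alike and ordered by their median reaction energies, each with that median and, behind it, the median of how far the bonds have come at its saddle points: this step's class, 64 steps: -35.4 kcal/mol, 23%; a 1,3-dipolar cycloaddition of a diazo compound to a thiocarbonyl group, 49 steps: -23.1 kcal/mol, 31%; a ring opening of an aziridine to an azomethine ylide, 51 steps: -1.2 kcal/mol, 58%. Eight of ten or more of the steps of this step's class keep within 5 points of its median; allow for as much on a next step of the class; less far the more downhill that next step is. For steps of this kind the more reliable ωB97M-V/def2-TZVP puts the reaction energy about 10 kcal/mol lower than B3LYP-D3(BJ)/def2-SVP does, which would make it about -55 kcal/mol for this step. At ωB97M-V/def2-TZVP the median reaction energy for this step's class would be about -45 kcal/mol in place of -35.4 kcal/mol. At ωB97M-V/def2-TZVP the median reaction energy for the 1,3-dipolar cycloaddition of a diazo compound to a thiocarbonyl group would be about -31 kcal/mol in place of -23.1 kcal/mol. At ωB97M-V/def2-TZVP the median reaction energy for the ring opening of an aziridine to an azomethine ylide would be about +7 kcal/mol in place of -1.2 kcal/mol, so over half of the steps counted for it are uphill, not downhill.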